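What happens to the atoms of this step, and how far does its barrier depend on the kind of calculation?

Let us take it from the drawing: `CC(=O)[C:2]#[N+:8][O-:9].C[C:3]#[C:1]CO>>CC(=O)[c:2]1[n:8][o:9][c:3](C)[c:1]1CO`. The step drawn here, read from left to right, is a 1,3-dipolar cycloaddition of a nitrile oxide to an alkyne.

Look at what sits on the reacting atoms. In `CC(=O)[C:2]#[N+:8][O-:9]` the carbon C2 carries an acetyl group, whose carbonyl carbon is bonded directly to C2. C2 is joined by a triple bond to N8, which bears the formal positive charge, and N8 is joined by a single bond to O9, which bears the formal negative charge. The chain of reacting atoms in this molecule runs C2, N8, O9, with C2 and O9 as its two ends.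

In `C[C:3]#[C:1]CO` the triple bond lies between C3 and C1. C3 carries a methyl group. C1 carries a hydroxymethyl group, a methylene bearing a hydroxyl. Neither alkyne carbon bears a hydrogen.

Two bonds form in this step. C2-C1 forms between the end carbon of the nitrile oxide and the alkyne carbon with the hydroxymethyl group. O9-C3 forms between the oxygen and the alkyne carbon with the methyl group. At the saddle point the reacting atoms form a ring of five atoms.

New in the product is a five-membered ring of C2, N8, O9, C3 and C1, drawn with no formal charges and with ring bonds in place of both triple bonds. C2 now bears the acetyl group, C3 the methyl group and C1 the hydroxymethyl group.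

Electronic energies in the gas phase, barriers from the separated molecules; both levels on geometries from B3LYP-D3(BJ)/def2-SVP.

3.7 kcal/mol at B3LYP-D3(BJ)/def2-SVP, 7.5 kcal/mol at B3LYP-D3(BJ)/def2-TZVP: this step's barrier moves by +3.8 kcal/mol between the two.

For that change the class's median is +2.8 kcal/mol over 107 steps computed alike; eight of ten lie between +2.2 kcal/mol and +3.7 kcal/mol; this step lies over the upper end of that span.

For a next step of this class computed alike: add the class's median to the barrier at B3LYP-D3(BJ)/def2-SVP and allow for 0.9 kcal/mol: so near the sum came to the barrier at B3LYP-D3(BJ)/def2-TZVP in eight of ten or more of these steps.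

Held against this step: the sum, 6.5 kcal/mol, lies 1.0 kcal/mol from the barrier at B3LYP-D3(BJ)/def2-TZVP, 7.5 kcal/mol: outside the allowance.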